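`[CH3:6][OH:4].C[C:3](C)=[N:9]c1ccc(C#N)cc1>>[CH2:6]=[O:4].C[CH:3](C)[NH:9]c1ccc(C#N)cc1`

`[CH3:6][OH:4].C[C:3](C)=[N:9]c1c(F)c(F)c(F)c(F)c1F>>[CH2:6]=[O:4].C[CH:3](C)[NH:9]c1c(F)c(F)c(F)c(F)c1F`

Each of the two reactions drawn here, read from left to right, is an uncatalysed transfer of two hydrogens from an alcohol to an imine.

In both reactions the alcohol is methanol, and its partner is an imine of acetone, in which C3 carries two methyl groups and is double-bonded to N9. The two hydrogens transferred are H6, on the carbon C6 of methanol, and H4, on its oxygen O4. The bond changes are common to both members. H6-C3 forms at the imine carbon, and H4-N9 forms at the imine nitrogen. H6-C6 and O4-H4 break. C6-O4 rises to a double bond, and C3-N9 drops to a single bond. The one changed group is the aryl ring on N9. In the 4-cyanophenyl member this six-membered ring carries one cyano group, on the carbon opposite the ring carbon bonded to N9. In the pentafluorophenyl member the ring carries a fluorine on each of the five carbons other than the one bonded to N9. The changed group thus sits directly on N9, an atom that gains a bond, and one atom away from C3, which also gains a bond. Each reaction gives formaldehyde and a secondary amine, in which N9 bears the former H4, the aryl ring and an isopropyl group whose C3 holds the former H6.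

Either member's barrier starts from the separated molecules; no lower barrier is named where the two lie within 1.0 kcal/mol; all barriers here come from one level, B3LYP-D3(BJ)/def2-SVP, in the gas phase; both kinds of energy are computed on one set of geometries, optimised at B3LYP-D3(BJ)/def2-SVP, with the harmonic frequencies from there; a free energy here means 298.15 K and an ideal gas at 1 atm for every molecule; at the saddle point the two molecules move as one: of two molecules' translation and rotation only one molecule's is left, and the free energy counts that loss where the electronic energy does not.

For the 4-cyanophenyl member the barrier in electronic energy is 19.7 kcal/mol, for the pentafluorophenyl member it is 23.5 kcal/mol: the 4-cyanophenyl member has the lower barrier, by 3.8 kcal/mol.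

In free energy the calculation gives 32.4 kcal/mol for the 4-cyanophenyl member and 34.4 kcal/mol for the pentafluorophenyl member: the two lie 2.0 kcal/mol apart, and the 4-cyanophenyl member has the lower barrier.

From electronic energy to free energy the 4-cyanophenyl member's barrier moves by +12.7 kcal/mol and the pentafluorophenyl member's by +10.9 kcal/mol; the gap between the two, counted as the pentafluorophenyl member's barrier less the 4-cyanophenyl member's, changes from +3.8 kcal/mol to +2.0 kcal/mol, by 1.8 kcal/mol.

Among 166 counted pairs that 154 reactions of the class form, by size, the median move is 10.4 kcal/mol for a barrier and 0.5 kcal/mol for a gap, and eight gaps of ten move by 0.9 kcal/mol or less; 95 of the pairs have a gap that is called in electronic energy: in free energy the order is kept in 77 of these, turned round in none and too close to call in 18; the count takes in this pair too.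

As for a further pair of this class, what the gap is in electronic energy serves as the estimate in free energy, and eight of ten stay within 0.9 kcal/mol of that; the barriers themselves move at least twice as far: 10.4 kcal/mol in the median against 0.5 kcal/mol; these numbers leave aside how near the harmonic treatment comes to the truth.

For this pair the gap's move is 1.8 kcal/mol: beyond the 0.9 kcal/mol that covers eight cases of ten; the order of the two holds, with the 4-cyanophenyl member the lower in electronic energy as in free energy.

How often such an estimate holds was counted on some computed cases of the class; for further cases it may hold less often.

Outside that comparison, on the same geometries, the more reliable ωB97M-V/def2-TZVP gives electronic barriers of 31.4 kcal/mol for the 4-cyanophenyl member and 34.8 kcal/mol for the pentafluorophenyl member.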